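In `[H]/[N:7]=[C:5](\C(C)=O)[O:4][CH:9]=O>>CC(=O)[C:5]([NH:7][CH:9]=O)=[O:4]` the bond to be made is N7-C9 and the bond to be broken is C9-O4. Sorted by what happens to the bonds, this step stands with steps that start from one molecule, from two public data sets, recomputed alike, in which likewise a carbon-nitrogen bond forms, a carbon-oxygen bond breaks, a carbon-oxygen single bond becomes a double bond and a carbon-nitrogen double bond becomes a single bond. In the steps of one class the same bonds change and the same ones share an atom; the members have at most 9 non-hydrogen atoms. The reactant is an open chain, and C5 is its carbon with three substituents: an acetyl group, N7 through a double bond, and O4 through a single bond. N7 bears one hydrogen. O4 links C5 to C9, and C9 is the carbon of a formyl group, with one hydrogen and one doubly bonded oxygen of its own. Along the chain N7 and C9 are separated by C5 and O4, so the formyl group passes from O4 to N7 within the one molecule. C5-O4 rises to a double bond, and N7-C5 drops to a single bond. At the saddle point N7, C5, O4 and C9 form a ring of four atoms. The product is an open chain with the new N7-C9 bond and a new carbonyl group at C5: N7 now bears the formyl group, its hydrogen and C5, and O4 is the doubly bonded oxygen of C5. Geometries from B3LYP-D3(BJ)/def2-SVP; on them electronic energies in the gas phase, barriers from the minimum at the reactant end of the path. The barrier of this step: 25.2 kcal/mol at B3LYP-D3(BJ)/def2-SVP; 25.4 kcal/mol at ωB97M-V/def2-TZVP; the move, +0.2 kcal/mol. For that change the class's median is +1.5 kcal/mol over 50 steps computed alike; eight of ten lie between +0.1 kcal/mol and +4.7 kcal/mol; this step lies inside that span. The class moves by +1.5 kcal/mol in the median, by less than its allowance; on a single step the median may help or not; for a next step of this class computed alike, add the class's median to its barrier at B3LYP-D3(BJ)/def2-SVP and allow 3.2 kcal/mol either way for the barrier at ωB97M-V/def2-TZVP: the sum lay that near in eight of ten or more of the steps counted. Taken as it is, this step's barrier at B3LYP-D3(BJ)/def2-SVP misses the one at ωB97M-V/def2-TZVP by 0.2 kcal/mol; with the median added the sum reads 26.7 kcal/mol and misses by 1.3 kcal/mol: within the allowance; here the barrier at B3LYP-D3(BJ)/def2-SVP taken as it is lies nearer than the sum. This step is itself among the 50 steps counted.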